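The question: which bonds are made and which are changed in `[CH2:3]=[N+:5]=[N-:2].C[C:6](C=O)=[CH2:4]>>C[C@@:6]1(C=O)[CH2:3][N:5]=[N:2][CH2:4]1`, and how high is the barrier of this step?

Two bonds have to be made: C3-C6 forms and N2-C4 forms. No pair of bonded atoms comes apart, so nothing breaks outright. C3-N5 drops to a single bond, and C6-C4 drops to a single bond. N5-N2 is drawn as a double bond on both sides of the arrow.

One reactant, `[CH2:3]=[N+:5]=[N-:2]`, is diazomethane: a chain of three heavy atoms, C3, N5 and N2, with a formal positive charge on N5 and a formal negative charge on N2. The other reactant, `[CH2:4]=[C:6](C)C=O`, is an unsaturated aldehyde. Its carbon C6 bears a methyl group and the formyl group, and C4 is the methylene end of its carbon-carbon double bond.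

The two ends of the chain each take one carbon of that double bond: the carbon end C3 goes to the substituted carbon C6, and the nitrogen end N2 goes to the methylene end C4. The methyl group takes no part, and the carbon-oxygen double bond of the formyl group is drawn unchanged on both sides.

Going round the product `C[C:6]1(C=O)[CH2:3][N:5]=[N:2][CH2:4]1`, C3 is joined to C6 and N5, N5 to N2, N2 to C4, and C4 back to C6. Both nitrogens carry no formal charge there. C3 stands between N5 and C6, and C4 stands between N2 and C6, each as a ring methylene group. C6 has four carbon neighbours: the methyl carbon, the formyl carbon, C3 and C4.

At the saddle point the reacting atoms C3, N5, N2, C4 and C6 form a ring of five atoms, and the carbonyl of the formyl group is s-trans to the reacting C6-C4 double bond. What remains is the height of the barrier.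

Each number in a solvent rests on single points at the gas-phase geometries, in electronic energy at B3LYP-D3(BJ)/def2-SVP, and is set against the gas phase; the barrier is counted from the complex of the two partners; up to 0.5 kcal/mol counts as about the same. For this addition the calculation finds a barrier of 16.1 kcal/mol in the gas phase. In acetonitrile the conductor-like model lowers the barrier by 0.6 kcal/mol and SMD lowers it by 1.1 kcal/mol. In toluene the conductor-like model lowers the barrier by 0.3 kcal/mol and SMD lowers it by 0.5 kcal/mol: both count as about the same as in the gas phase. In the conductor-like model the barrier comes out about the same in acetonitrile and in toluene: 0.3 kcal/mol apart. The charges are IAO charges. The labelled atoms are C3, the carbon of the diazo end; N5 and N2, its two nitrogens; C4, the methylene end of the alkene; and C6, the alkene carbon with the methyl and formyl groups: at them C3-C6 forms, N2-C4 forms, C3-N5 drops to a single bond and C6-C4 drops to a single bond. Signs aside, the labelled atoms bear 0.26 e less charge at the transition state than at the reactant end of the path. In every 100 steps computed alike whose labelled atoms bear over 0.10 e less charge, signs aside, at the transition state, acetonitrile in the conductor-like model lowers the barrier in 31, raises it in 34 and leaves it about the same in 35: this step belongs to the 31 with the lower barrier; in SMD acetonitrile lowers this step's barrier.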